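What happens in the step below, how high is its barrier in two kinds of calculation on one set of geometries, and what is to be allowed for on a next step of its class? The groups on the reacting atoms can be read off the labelled reaction `C/[N:5]=[C:7](\c1ccccc1Cl)[O:2][C:9](C)=O>>C[N:5]([C:7](c1ccccc1Cl)=[O:2])[C:9](C)=O`. The step drawn here, read from left to right, is a Mumm rearrangement.

The reactant is a single open-chain molecule built around C7. This carbon bears three substituents: a phenyl ring with a chlorine atom ortho to C7, the nitrogen N5 through a double bond, and the oxygen O2 through a single bond. N5 carries one methyl group. As drawn, that methyl group stands across the double bond from O2, on the same side as the chlorophenyl ring. O2 links C7 to the acetyl carbon C9, which holds a methyl group and a doubly bonded oxygen of its own. Four atoms take part in the change: N5, C7, O2 and C9. The chlorophenyl ring, the methyl group on N5, and the methyl group and carbonyl oxygen on C9 keep all their bonds as drawn. The acetyl group passes from O2 to N5 within this one step, and no second molecule is drawn. N5-C9 forms and O2-C9 breaks. C7-O2 rises to a double bond, and C7-N5 drops to a single bond. The product is an imide, in which N5 bears the acetyl group on its new bond to C9 and C7 is now a carbonyl carbon.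

The geometries come from B3LYP-D3(BJ)/def2-SVP; the barriers, electronic energies in the gas phase, count from the reactant at its lowest located minimum. 18.3 kcal/mol at B3LYP/def2-SVP, 18.1 kcal/mol at B3LYP-D3(BJ)/def2-SVP: this step's barrier moves by -0.2 kcal/mol between the two. That move has a median of -0.9 kcal/mol in its class (96 steps computed alike) and runs from -1.9 kcal/mol to +0.3 kcal/mol in eight of ten: this step lies inside that span. In eight of ten or more of these steps the class's median, added to the barrier at B3LYP/def2-SVP, gave the barrier at B3LYP-D3(BJ)/def2-SVP to within 1.2 kcal/mol: on a next step of the class computed alike allow for that much. On this step itself 18.3 kcal/mol with the median added gives 17.4 kcal/mol, 0.7 kcal/mol from the 18.1 kcal/mol at B3LYP-D3(BJ)/def2-SVP: within that allowance; without the median added the miss is 0.2 kcal/mol; this step is one of the 96 steps counted.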